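Which bonds have to be made and broken in `CS[C:7](=[S:1])[O:6][c:4]1ccccc1-c1ccc(F)cc1>>CS[C:7]([S:1][c:4]1ccccc1-c1ccc(F)cc1)=[O:6]`? C4-S1 has to form, and C4-O6 has to break.

As drawn, from left to right, this step is a 1,3 shift of an aryl group from oxygen to sulfur in O-aryl thiono compounds.

What is the reactant? It is a neutral thiocarbonyl compound, and neither side of the drawing carries a formal charge. Its central carbon is C7, which holds S1 through a double bond, O6 through a single bond, and a methylthio group as its third substituent. The sulfur of that group is a second sulfur atom, distinct from S1: it has single bonds to C7 and to a methyl carbon.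

What stands at each reacting atom? S1 is terminal, bonded to C7 alone, and C7 stands between S1 and O6. O6 has two neighbours, C7 and C4. C4 is a carbon of a benzene ring and bears no hydrogen.

What flanks C4 in its ring? One neighbouring ring carbon carries a hydrogen. The other carries a second benzene ring, which has a fluorine atom para to the link between the two rings.

What is new in the product? C4 now bears S1 in place of O6, and S1 links C4 to C7. C7-S1 drops to a single bond. O6 is now terminal, bonded to C7 alone, and O6-C7 rises to a double bond, which gives C7 a carbonyl group.

Both barriers are electronic energies in the gas phase, counted from the reactant at its lowest located minimum, on geometries from B3LYP-D3(BJ)/def2-SVP.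

This step's barrier is 40.8 kcal/mol at B3LYP-D3(BJ)/def2-SVP and 38.5 kcal/mol at B3LYP-D3(BJ)/def2-TZVP: it moves by -2.3 kcal/mol.

In its class the 253 steps computed alike have a median move of -2.3 kcal/mol; eight of ten moves range from -2.5 kcal/mol to -1.9 kcal/mol: this step lies inside that span.

The class's median added to the barrier at B3LYP-D3(BJ)/def2-SVP estimates the barrier at B3LYP-D3(BJ)/def2-TZVP for a next step computed alike, 0.4 kcal/mol being the allowance: the sum lay that near in eight of ten or more of the steps counted.

With no median added, this step's two barriers, 40.8 kcal/mol and 38.5 kcal/mol, are 2.3 kcal/mol apart; the sum comes to 38.5 kcal/mol with the median, 0.0 kcal/mol away: within the allowance.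

This step is one of the 253 steps counted.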